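Two bonds carry this step, one to make and one to break, in `CC(C)OC[CH:6]=[O+:2][BH-:8](C)C>>CC(C)OC[CH2:6][O:2][B:8](C)C`: H8-C6 forms and B8-H8 breaks. The step drawn here, read from left to right, is a hydride shift from boron to carbon in the Lewis adduct of a borane and a carbonyl compound.

What do the two ends of the drawing hold? On the left, B8 bears two methyl groups, H8 and O2, and it carries the formal minus charge. O2 carries the formal plus charge and stands double-bonded to C6. On the right, both formal charges are gone, B8 has three neighbours, and C6 holds the former H8. C6-O2 drops to a single bond. The methylene group on C6 leads through an ether oxygen to an isopropyl group, and this chain is drawn alike on both sides.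

How high is the pass between these two structures? One saddle point can be quoted as several correct numbers, so three matters stay open. From where is the climb counted? What does the level of theory do to it? What does a surrounding continuum do to it? What follows is electronic energy at ωB97M-V/def2-TZVP on geometries from B3LYP-D3(BJ)/def2-SVP in the gas phase wherever nothing else is named, with each barrier counted from the reactant at its lowest located minimum. The step faces a 10.4 kcal/mol barrier in electronic energy above the reactant at its lowest located minimum at ωB97M-V/def2-TZVP//B3LYP-D3(BJ)/def2-SVP in the gas phase.

From where else can the count begin? The end of the path offers a minimum of its own. Counted from it, the same saddle point has a 10.7 kcal/mol barrier in electronic energy above the minimum at the reactant end of the path at ωB97M-V/def2-TZVP//B3LYP-D3(BJ)/def2-SVP in the gas phase.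

What happens when the geometries stay and the method of the energy changes? With the saddle point and the minima on both sides kept as optimised at B3LYP-D3(BJ)/def2-SVP, the barrier in electronic energy above the reactant at its lowest located minimum in the gas phase comes to 11.1 kcal/mol at B3LYP-D3(BJ)/def2-SVP, 11.1 kcal/mol at M06-2X/def2-TZVP, 10.2 kcal/mol at ωB97X-D/6-311+G(d,p) and 10.4 kcal/mol at ωB97M-V/def2-TZVP. Set against the geometry's own level, in electronic energy in the gas phase, the change from B3LYP-D3(BJ)/def2-SVP to M06-2X/def2-TZVP//B3LYP-D3(BJ)/def2-SVP moves the barrier, counted from the reactant at its lowest located minimum, by 0.0 kcal/mol, which counts as about the same. For the remaining comparison with that level, in electronic energy in the gas phase, the change from B3LYP-D3(BJ)/def2-SVP to ωB97X-D/6-311+G(d,p)//B3LYP-D3(BJ)/def2-SVP moves the barrier, counted from the reactant at its lowest located minimum, by 0.9 kcal/mol, which counts as about the same.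

What does a surrounding continuum do to the climb? Two models of one solvent come first. Going from the gas phase to a conductor-like polarizable continuum model of toluene at B3LYP-D3(BJ)/def2-SVP, in electronic energy, raises the barrier, counted from the reactant at its lowest located minimum, by 1.6 kcal/mol. Going from the gas phase to the SMD (solvation model based on density) continuum model of toluene at B3LYP-D3(BJ)/def2-SVP, in electronic energy, raises the barrier, counted from the reactant at its lowest located minimum, by 1.7 kcal/mol. Two models of a second solvent come next. Going from the gas phase to a conductor-like polarizable continuum model of acetonitrile at B3LYP-D3(BJ)/def2-SVP, in electronic energy, raises the barrier, counted from the reactant at its lowest located minimum, by 3.0 kcal/mol. Going from the gas phase to the SMD (solvation model based on density) continuum model of acetonitrile at B3LYP-D3(BJ)/def2-SVP, in electronic energy, raises the barrier, counted from the reactant at its lowest located minimum, by 3.9 kcal/mol.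

Where does the step lead? It leads to `CC(C)OC[CH2:6][O:2][B:8](C)C`, in which O2 links C6 to B8 and no formal charge remains. The drawn step yields a reaction energy of -47.4 kcal/mol in electronic energy between the minima at the two ends of the path at B3LYP-D3(BJ)/def2-SVP in the gas phase. The path ends with a reaction energy of -47.0 kcal/mol in electronic energy between the minima at the two ends of the path at ωB97M-V/def2-TZVP//B3LYP-D3(BJ)/def2-SVP in the gas phase.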